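The ring of `CC(C)Cc1ccc(-[c:5]2[n:6][s:9][c:1](=O)[o:7]2)cc1` has five members. Going round it from the carbon that carries the substituent, one meets C5, N6, S9, C1 and O7. C5 bears a benzene ring, and that ring carries an isobutyl group at its para position. C1 is bonded to S9 and O7 and bears an exocyclic carbonyl oxygen. N6, S9 and O7 carry no further group.

The step as drawn is `CC(C)Cc1ccc(-[c:5]2[n:6][s:9][c:1](=O)[o:7]2)cc1>>CC(C)Cc1ccc([C:5]#[N+:6][S-:9])cc1.O=[C:1]=[O:7]`.

The step drawn here, read from left to right, is a loss of carbon dioxide from a 1,3,4-oxathiazol-2-one to a nitrile sulfide.

Two ring bonds break, C5-O7 and S9-C1. C1 and O7 leave with the carbonyl oxygen as carbon dioxide, in which C1-O7 rises to a double bond. N6 stays attached to both C5 and S9, and the other product is drawn with a triple bond between C5 and N6, a positive charge on N6 and a negative charge on S9.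

Two cuts in one ring leave plain questions open. How high is the saddle point of this step? From which starting point is that height counted? What becomes of the figure when the same geometries are taken to other levels?

Unless something else is named, an energy here is an electronic energy at ωB97M-V/def2-TZVP on geometries from B3LYP-D3(BJ)/def2-SVP in the gas phase, and a barrier is counted from the reactant at its lowest located minimum.

The calculation finds a barrier of 41.0 kcal/mol in electronic energy above the reactant at its lowest located minimum at ωB97M-V/def2-TZVP//B3LYP-D3(BJ)/def2-SVP in the gas phase.

A second starting point is the minimum at the reactant end of the path. Counted from there, the step has a barrier of 41.0 kcal/mol in electronic energy above the minimum at the reactant end of the path at ωB97M-V/def2-TZVP//B3LYP-D3(BJ)/def2-SVP in the gas phase.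

Next comes the level of theory, with the structures left untouched. What does each level give for this one saddle point?

With the saddle point and the minima on both sides kept as optimised at B3LYP-D3(BJ)/def2-SVP, the barrier in electronic energy above the reactant at its lowest located minimum in the gas phase comes to 33.5 kcal/mol at B3LYP-D3(BJ)/def2-SVP, 40.4 kcal/mol at PBE0-D3(BJ)/def2-TZVP, 40.1 kcal/mol at ωB97X-D/def2-SVP and 41.0 kcal/mol at ωB97M-V/def2-TZVP.

Each of these figures can be set against the level that supplied the geometries. Going from B3LYP-D3(BJ)/def2-SVP to PBE0-D3(BJ)/def2-TZVP//B3LYP-D3(BJ)/def2-SVP, in electronic energy in the gas phase, raises the barrier, counted from the reactant at its lowest located minimum, by 6.9 kcal/mol. On the same footing, going from B3LYP-D3(BJ)/def2-SVP to ωB97X-D/def2-SVP//B3LYP-D3(BJ)/def2-SVP, in electronic energy in the gas phase, raises the barrier, counted from the reactant at its lowest located minimum, by 6.6 kcal/mol.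

Where does the step lead, once the ring is gone and carbon dioxide has left?

The path has a reaction energy of 17.2 kcal/mol in electronic energy between the minima at the two ends of the path at ωB97M-V/def2-TZVP//B3LYP-D3(BJ)/def2-SVP in the gas phase.

The path also has a reaction energy of 8.5 kcal/mol in electronic energy between the minima at the two ends of the path at B3LYP-D3(BJ)/def2-SVP in the gas phase.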